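`C[C@:6](c1ccco1)([C:4](=[O:9])[O-:7])[N+:1](=O)[O-]`

A: C6 carries a methyl group, a furan ring, a nitro group bound through N1 and a carboxylate group bound through C4, and C4 bears O7 and O9. The step as drawn is `C[C@:6](c1ccco1)([C:4](=[O:9])[O-:7])[N+:1](=O)[O-]>>C[C:6](c1ccco1)=[N+:1]([O-])[O-].[C:4](=[O:9])=[O:7]`. As drawn, from left to right, this step is a loss of carbon dioxide from a nitroacetate anion.

B: Which bonds does that touch?

A: C4-C6 breaks. C4 leaves with O7 and O9 as carbon dioxide, and O7-C4 rises to a double bond. On the other fragment C6-N1 rises to a double bond, the nitro group's N=O drops to a single bond, and the two oxygens on N1 each carry a formal negative charge.

B: What would one expect of the barrier from those structures alone?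

A: The forecaster reasoned that the electron pair left on C6 would drain into the nitro group. It expected the furan ring to add further delocalization. The forecaster argued that carbon dioxide was a very stable fragment. It thought that the anionic carboxylate would already polarize the bond being broken. Against all this, it reasoned that C4-C6 would have to stretch appreciably for the nitro group to take over the charge.

B: And the energy of the two sides?

A: The forecaster concluded that the step should run downhill on the electronic surface. It reasoned that a localized carboxylate would give way to a delocalized, conjugated anion and a strongly bound carbon dioxide.

B: Now the barrier itself: how high?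

A: The level is ωB97M-V/def2-TZVP//B3LYP-D3(BJ)/ma-def2-SVP (with p functions on hydrogen) in a conductor-like polarizable continuum model of water, the energies are given in electronic energy and a barrier is counted from the reactant at its lowest located minimum, unless something else is named; the geometries were optimised in that medium too. The calculation finds a 15.4 kcal/mol barrier above the reactant at its lowest located minimum, in electronic energy at ωB97M-V/def2-TZVP//B3LYP-D3(BJ)/ma-def2-SVP (with p functions on hydrogen) in a conductor-like polarizable continuum model of water. The blind forecast of 21.0 kcal/mol for the barrier in electronic energy above the reactant at its lowest located minimum at ωB97M-V/def2-TZVP//B3LYP-D3(BJ)/ma-def2-SVP (with p functions on hydrogen) in a conductor-like polarizable continuum model of water turned out 5.6 kcal/mol too high.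

B: That is the bare electronic energy. What does zero-point energy make of it?

A: Its inclusion brings a 13.9 kcal/mol barrier above the reactant at its lowest located minimum, in electronic energy with zero-point energy at ωB97M-V/def2-TZVP//B3LYP-D3(BJ)/ma-def2-SVP (with p functions on hydrogen) in a conductor-like polarizable continuum model of water.

B: And enthalpy?

A: Here the saddle point stands at a 14.0 kcal/mol barrier above the reactant at its lowest located minimum, in enthalpy at ωB97M-V/def2-TZVP//B3LYP-D3(BJ)/ma-def2-SVP (with p functions on hydrogen) in a conductor-like polarizable continuum model of water.

B: Free energy next, with harmonic modes.

A: That kind of energy gives a 13.1 kcal/mol barrier above the reactant at its lowest located minimum, in free energy (harmonic, 1 atm) at ωB97M-V/def2-TZVP//B3LYP-D3(BJ)/ma-def2-SVP (with p functions on hydrogen) in a conductor-like polarizable continuum model of water. Treating the low modes after Grimme yields a 13.4 kcal/mol barrier above the reactant at its lowest located minimum, in free energy (low modes after Grimme, 1 atm) at ωB97M-V/def2-TZVP//B3LYP-D3(BJ)/ma-def2-SVP (with p functions on hydrogen) in a conductor-like polarizable continuum model of water.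

B: What is a standard state here?

A: The standard state names the reference pressure or concentration at which the free energy of each dissolved species is quoted. Passing from pressure to concentration gives a 13.1 kcal/mol barrier above the reactant at its lowest located minimum, in free energy (harmonic, 1 M) at ωB97M-V/def2-TZVP//B3LYP-D3(BJ)/ma-def2-SVP (with p functions on hydrogen) in a conductor-like polarizable continuum model of water, and the Grimme treatment gives a 13.4 kcal/mol barrier above the reactant at its lowest located minimum, in free energy (low modes after Grimme, 1 M) at ωB97M-V/def2-TZVP//B3LYP-D3(BJ)/ma-def2-SVP (with p functions on hydrogen) in a conductor-like polarizable continuum model of water.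

B: Same geometries, other levels?

A: With the saddle point and the minima on both sides kept as optimised at B3LYP-D3(BJ)/ma-def2-SVP (with p functions on hydrogen), the barrier in electronic energy above the reactant at its lowest located minimum in a conductor-like polarizable continuum model of water comes to 10.3 kcal/mol at B3LYP-D3(BJ)/ma-def2-SVP (with p functions on hydrogen), 13.2 kcal/mol at M06-2X/def2-TZVP, 14.0 kcal/mol at ωB97X-D/def2-TZVP and 15.4 kcal/mol at ωB97M-V/def2-TZVP.

B: And the continuum itself?

A: For the geometry's own medium, going from the gas phase to a conductor-like polarizable continuum model of water at B3LYP-D3(BJ)/ma-def2-SVP (with p functions on hydrogen), both on the geometries optimised in a conductor-like polarizable continuum model of water, in electronic energy, raises the barrier, counted from the reactant at its lowest located minimum, by 8.0 kcal/mol.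

B: Other media?

A: For a second medium, going from the gas phase to a conductor-like polarizable continuum model of acetonitrile at B3LYP-D3(BJ)/ma-def2-SVP (with p functions on hydrogen), both on the geometries optimised in a conductor-like polarizable continuum model of water, in electronic energy, raises the barrier, counted from the reactant at its lowest located minimum, by 7.8 kcal/mol. For a third, going from the gas phase to a conductor-like polarizable continuum model of dichloromethane at B3LYP-D3(BJ)/ma-def2-SVP (with p functions on hydrogen), both on the geometries optimised in a conductor-like polarizable continuum model of water, in electronic energy, raises the barrier, counted from the reactant at its lowest located minimum, by 7.1 kcal/mol.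

B: Where does the step lead?

A: The path closes with a reaction energy of 4.6 kcal/mol between the minima at the two ends of the path, in electronic energy at ωB97M-V/def2-TZVP//B3LYP-D3(BJ)/ma-def2-SVP (with p functions on hydrogen) in a conductor-like polarizable continuum model of water. The geometry's own level has a reaction energy of 0.6 kcal/mol between the minima at the two ends of the path, in electronic energy at B3LYP-D3(BJ)/ma-def2-SVP (with p functions on hydrogen) in a conductor-like polarizable continuum model of water.

B: And once the fragments part?

A: The calculation reports a reaction energy of 8.1 kcal/mol between the separate, relaxed molecules of the two sides, in electronic energy at ωB97M-V/def2-TZVP//B3LYP-D3(BJ)/ma-def2-SVP (with p functions on hydrogen) in a conductor-like polarizable continuum model of water. The blind forecast of -6.0 kcal/mol for the reaction energy in electronic energy between the separate, relaxed molecules of the two sides at ωB97M-V/def2-TZVP//B3LYP-D3(BJ)/ma-def2-SVP (with p functions on hydrogen) in a conductor-like polarizable continuum model of water turned out 14.1 kcal/mol too low.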